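A: Bonds to make and break in `CC(=O)[c:3]1[cH:7]cc[c:11]([O:2][CH2:5][CH:6]=[CH2:4])[cH:1]1>>CC(=O)[C:3]1=[CH:7]C=C[C:11](=[O:2])[C@@H:1]1[CH2:4][CH:6]=[CH2:5]`: C1-C4 forms and O2-C5 breaks.

B: Where do those atoms stand in the reactant?

A: The reactant has a benzene ring with two groups, on C11 and C3, and C1 lies between them. C3 carries the acetyl group. C11 carries O2, and O2 carries the allyl chain through its methylene end, C5. C5 is joined to C6, and C6 is double-bonded to the terminal carbon C4.

B: C11 has two ring neighbours. Which one takes the chain?

A: C1, as drawn. The other neighbour of C11 keeps its hydrogen and gains no bond to carbon.

B: So the chain reaches the ring through its far end?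

A: Yes. C4 is the methylene on C1 in the product, and C5 is the terminal carbon of a new alkene. C6-C4 drops to a single bond and C5-C6 rises to a double bond.

B: And what becomes of the ring?

A: C11-O2 rises to a double bond, and C11 is a ketone carbon in the product. C1-C11 and C3-C1 each drop to a single bond, and C7-C3 rises to a double bond. The product ring is still six-membered, and it has two carbon-carbon double bonds, one of them C7-C3. C1 bears its hydrogen and the chain, and it is a stereocentre as drawn.

B: Does the acetyl group change?

A: Its own bonds stay as drawn, and it stays on C3.

B: Which atoms form the ring at the saddle point?

A: Six of the eight labelled atoms form a ring there, in a boat: C1, C4, C6, C5, O2 and C11. C3-C1 and C7-C3 lie outside that ring.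

B: Energies are electronic, at B3LYP-D3(BJ)/def2-SVP; the barrier is counted from the minimum at the reactant end of the path; each number in a solvent rests on single points at the gas-phase geometries and is set against the gas phase; 0.5 kcal/mol or less counts as about the same.

A: The calculation finds a barrier of 36.4 kcal/mol in the gas phase.

B: For acetonitrile, the conductor-like model lowers the barrier by 1.6 kcal/mol; SMD lowers it by 1.0 kcal/mol.

A: For toluene, the conductor-like model lowers the barrier by 0.8 kcal/mol; SMD lowers it by 0.4 kcal/mol: the second counts as about the same as in the gas phase.

B: Of the two solvents in the conductor-like model, acetonitrile gives the lower barrier, by 0.8 kcal/mol.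

A: By charge is meant the IAO charge.

B: The labelled atoms are the ring carbons C1, C3, C7 and C11, the oxygen O2 and the chain carbons C4, C5 and C6, and the bonds that change at them are C1-C4, O2-C5, C11-O2, C5-C6, C1-C11, C6-C4, C3-C1 and C7-C3.

A: Signs aside, the labelled atoms bear 0.19 e more charge at the transition state than at the reactant end of the path.

B: Of every 100 steps computed alike whose labelled atoms bear over 0.10 e more charge, signs aside, at the transition state, acetonitrile in the conductor-like model lowers the barrier in 64, leaves it about the same in 20 and raises it in 16: this step is one of the 64 with the lower barrier; in SMD acetonitrile lowers this step's barrier.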